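`C/[C:2](c1ccc(Cl)cc1)=[S+:9]\[O-:5].FC(F)(F)[C:6]#[CH:1]`

As drawn, C2 carries a methyl group and a phenyl ring with chlorine in the para position, and it is doubly bonded to S9. S9 bears a formal positive charge, and its neighbour O5 bears a formal negative one. The phenyl ring stands trans to O5 across the double bond to S9, and the methyl group stands cis. This molecule is `C/[C:2](c1ccc(Cl)cc1)=[S+:9]\[O-:5]`. Its partner, `FC(F)(F)[C:6]#[CH:1]`, is a terminal alkyne: the triple bond joins C6, which carries a trifluoromethyl group, to C1, which carries one hydrogen.

The reaction as a whole is `C/[C:2](c1ccc(Cl)cc1)=[S+:9]\[O-:5].FC(F)(F)[C:6]#[CH:1]>>C[C@:2]1(c2ccc(Cl)cc2)[S:9][O:5][C:6](C(F)(F)F)=[CH:1]1`. Two bonds form, one at each end of the three-atom chain of C2, S9 and O5. At the carbon end, the new bond C2-C1 forms; at the oxygen end, the new bond O5-C6 forms. C2-S9 drops to a single bond, and C1-C6 goes from a triple to a double bond. S9-O5 is drawn as a single bond on both sides of the arrow, and the formal charges on S9 and O5 are absent from the product. No bond is drawn as breaking outright.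

The product, `C[C@@:2]1(c2ccc(Cl)cc2)[CH:1]=[C:6](C(F)(F)F)[O:5][S:9]1`, holds a five-membered ring with sulfur and oxygen as neighbours. Going round it from C2, the atoms are S9, O5, C6 and C1, and C1 is bonded back to C2. C2 keeps the methyl group and the chlorophenyl ring, has four single bonds and is drawn as a stereocentre. C6 keeps the trifluoromethyl group and is now bonded to O5. C1 keeps its hydrogen and is now bonded to C2, and the ring's one double bond joins C1 and C6.

As drawn, this reaction is a 1,3-dipolar cycloaddition of a sulfine (a thiocarbonyl oxide) to an alkyne; a card of that class is counted over 43 such reactions that we have computed ourselves, each with a path that joins its two ends; all of them are computed here along the path that bonds the substituted carbon of the alkyne to the oxygen end of the dipole, and vary in the group trans to the oxygen on the thiocarbonyl S-oxide's methyl-bearing carbon and in the group on the triple bond; the card was counted without this reaction, of which the same holds. The level is ωB97M-V/def2-TZVP//B3LYP-D3(BJ)/def2-SVP in the gas phase, the energies are electronic, and a barrier counts from the separated molecules. On the card the middle eight tenths of the barriers run from 18.5 kcal/mol to 23.8 kcal/mol, around a median of 21.2 kcal/mol: that median is the estimate for this reaction. How far such an estimate carries, the members show: left out in turn and given the median of the others, they are missed by 1.7 kcal/mol on the mean; for 60% of them the estimate lies within two kcal/mol. This reaction's barrier from the calculation itself is 19.4 kcal/mol. That lies inside the span of the card's middle eight tenths. The estimate missed by 1.8 kcal/mol, too high; that is about as large as the card's mean error of 1.7 kcal/mol. At the saddle point, C2-C1: between 2.06 Å and 2.26 Å in eight of ten of the card's reactions, 2.12 Å in their median, which is the estimate, 2.26 Å in the calculation, 0.14 Å apart; O5-C6: between 2.08 Å and 2.44 Å in eight of ten of the card's reactions, 2.28 Å in their median, which is the estimate, 2.07 Å in the calculation, 0.21 Å apart. The estimate has the two forming bonds the wrong way round: it makes O5-C6 the longer, the calculation C2-C1. By how far its bonds have changed, this is an early transition state.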